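`N#CC[N:6]=[N+:1]=[N-:9].CC(C)C[C:4]#[CH:7]`

The ring of five atoms where the bonds change is N6, N1, N9, C7, C4, and I read it straight off the step as drawn: `N#CC[N:6]=[N+:1]=[N-:9].CC(C)C[C:4]#[CH:7]>>CC(C)C[c:4]1[n:6](CC#N)[n:1][n:9][cH:7]1`. I take the left side apart. The azide is a chain of three nitrogens, N6, N1 and N9. N6 carries the cyanomethyl group. N1 has the formal plus charge and N9 the formal minus charge. The alkyne has a triple bond between C4 and C7. C4 carries the isobutyl group and C7 carries the hydrogen. Now the right side. Those same atoms stand in one closed ring, and no formal charge is left on it. The isobutyl group stays on C4 and the cyanomethyl group stays on N6. The labels give me the pairing: N6 meets C4, N9 meets C7. Two bonds form, N6-C4 and N9-C7.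

The step drawn here, read from left to right, is a 1,3-dipolar cycloaddition of an azide to an alkyne.

I have four questions. How high is the saddle point? What becomes of that number when the same structures go to other levels? What does a continuum solvent do to it? Where does the step lead?

I fix the convention before I touch an energy: unless the sentence names something else, read every energy as electronic energy at ωB97M-V/def2-TZVP on geometries from B3LYP-D3(BJ)/def2-SVP in the gas phase and every barrier as measured from the separated molecules. The calculation assigns this saddle point an 18.9 kcal/mol barrier above the separated molecules, in electronic energy at ωB97M-V/def2-TZVP//B3LYP-D3(BJ)/def2-SVP in the gas phase.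

That is my anchor. Now I keep the structures and change the level. The barrier in electronic energy above the separated molecules in the gas phase, always with the saddle point and the minima on both sides as optimised at B3LYP-D3(BJ)/def2-SVP, comes to 12.9 kcal/mol at B3LYP-D3(BJ)/def2-SVP, 21.8 kcal/mol at M06-2X/def2-TZVP, 13.0 kcal/mol at PBE0-D3(BJ)/def2-SVP, 16.9 kcal/mol at ωB97X-D/def2-SVP and 18.9 kcal/mol at ωB97M-V/def2-TZVP.

I take the geometry's own level as my reference and go through the shifts one at a time. With B3LYP-D3(BJ)/def2-SVP as the reference, M06-2X/def2-TZVP//B3LYP-D3(BJ)/def2-SVP gives a barrier, counted from the separated molecules, that is 8.9 kcal/mol higher, in electronic energy in the gas phase. On to the next comparison: with B3LYP-D3(BJ)/def2-SVP as the reference, PBE0-D3(BJ)/def2-SVP//B3LYP-D3(BJ)/def2-SVP moves the barrier, counted from the separated molecules, by no more than 0.1 kcal/mol, in electronic energy in the gas phase: the two values count as about the same. One more remains. With B3LYP-D3(BJ)/def2-SVP as the reference, ωB97X-D/def2-SVP//B3LYP-D3(BJ)/def2-SVP gives a barrier, counted from the separated molecules, that is 4.0 kcal/mol higher, in electronic energy in the gas phase.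

Now the medium. I have two solvents, each in two continuum models, and I take them one by one. The barrier, counted from the separated molecules, rises by 1.1 kcal/mol on the way from the gas phase into a conductor-like polarizable continuum model of toluene, at B3LYP-D3(BJ)/def2-SVP, in electronic energy. In the second model of that solvent, the barrier, counted from the separated molecules, moves by 0.1 kcal/mol on the way from the gas phase into the SMD (solvation model based on density) continuum model of toluene, at B3LYP-D3(BJ)/def2-SVP, in electronic energy: the two values count as about the same. I switch solvents. The barrier, counted from the separated molecules, rises by 1.9 kcal/mol on the way from the gas phase into a conductor-like polarizable continuum model of acetonitrile, at B3LYP-D3(BJ)/def2-SVP, in electronic energy. In its second model, the barrier, counted from the separated molecules, moves by 0.8 kcal/mol on the way from the gas phase into the SMD (solvation model based on density) continuum model of acetonitrile, at B3LYP-D3(BJ)/def2-SVP, in electronic energy: the two values count as about the same.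

That leaves the last question, the end of the path. The step shows a reaction energy that comes to -67.7 kcal/mol between the minima at the two ends of the path, in electronic energy at B3LYP-D3(BJ)/def2-SVP in the gas phase. It also shows a reaction energy that comes to -68.4 kcal/mol between the minima at the two ends of the path, in electronic energy at ωB97M-V/def2-TZVP//B3LYP-D3(BJ)/def2-SVP in the gas phase.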